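On seeing the two structures, the forecaster thought of a cycloaddition in which a three-atom unit adds across a triple bond. The starting materials are `C=[N+]([O-])C(C)(C)C` and `C#CCl`, and the product is `CC(C)(C)N1CC=C(Cl)O1`, a ring of five atoms as drawn. In the labelled reaction, `CC(C)(C)[N+:4](=[CH2:1])[O-:7].Cl[C:9]#[CH:6]>>CC(C)(C)[N:4]1[CH2:1][CH:6]=[C:9](Cl)[O:7]1`, C1-C6 forms and O7-C9 forms, and the chlorine stays on C9 throughout.

The forecaster reasoned that the tert-butyl group on N4 would add slightly to the barrier. It reasoned that bending a triple bond should be costly, and that bringing two molecules together should carry a further penalty in free energy. From these two costs the forecaster inferred its value for the barrier. On the geometry, the forecaster argued that the chlorine would polarise the triple bond. It thought that the frontier orbitals would pair best at the carbon-carbon contact, so that C1-C6 should be the shorter of the two new contacts and O7-C9 the longer. The forecaster pictured a triple bond that would only have begun to bend, with both new bonds still long, and it concluded that the transition state should lie early on the path.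

Now the calculation. To fix the names, partner A is `[CH2:1]=[N+:4]([O-:7])C(C)(C)C`, which bears C1, N4 and O7, and partner B is `[CH:6]#[C:9]Cl`, which bears C6 and C9. The reacting atoms form a ring of five atoms at the saddle point, which carries a single imaginary frequency of 415i cm-1. The optimised structure has a C1-C6 distance of 2.24 Å at the transition state. On this carbon-carbon contact, the forecast of 2.20 Å for C1-C6 was 0.04 Å too short, which counts as a hit. The carbon-oxygen contact comes out as an O7-C9 distance of 2.13 Å. The forecast of 2.40 Å for O7-C9 was 0.27 Å too long. The guess that C1-C6 would be the shorter of the two new contacts did not hold. For scale, the ring once closed has a C1-C6 distance of 1.50 Å at the product end of the path and an O7-C9 distance of 1.35 Å.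

The energies need a convention: what follows is free energy (harmonic, 1 M) at ωB97M-V/def2-TZVP on geometries from B3LYP-D3(BJ)/def2-SVP in the gas phase wherever nothing else is named, with each barrier counted from the separated molecules. Splitting the electronic energy at the saddle point between the two molecules, the calculation assigns 9.1 kcal/mol of electronic energy to distort partner A into its transition-state shape at B3LYP-D3(BJ)/def2-SVP in the gas phase. The alkyne side takes 11.6 kcal/mol of electronic energy to distort partner B into its transition-state shape at B3LYP-D3(BJ)/def2-SVP in the gas phase. Against these costs stands an electronic interaction energy of -13.0 kcal/mol between the two distorted partners at the transition state at B3LYP-D3(BJ)/def2-SVP in the gas phase. The outcome of that analysis is a barrier of 7.6 kcal/mol in electronic energy above the separated molecules at B3LYP-D3(BJ)/def2-SVP in the gas phase. The ring closure as a whole has a reaction energy in free energy (harmonic, 1 M) between the separate, relaxed molecules of the two sides at ωB97M-V/def2-TZVP//B3LYP-D3(BJ)/def2-SVP in the gas phase that comes to -42.3 kcal/mol. The quantity that was asked for is a barrier of 21.9 kcal/mol in free energy (harmonic, 1 M) above the separated molecules at ωB97M-V/def2-TZVP//B3LYP-D3(BJ)/def2-SVP in the gas phase. As to that height, the blind forecast of 25.0 kcal/mol for the barrier in free energy (harmonic, 1 M) above the separated molecules at ωB97M-V/def2-TZVP//B3LYP-D3(BJ)/def2-SVP in the gas phase was 3.1 kcal/mol too high.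

There remains the question of where on the path the saddle point stands. One definition is needed: by bond order is meant the Wiberg bond order in the IAO basis, at B3LYP-D3(BJ)/def2-SVP. For the two new bonds, the bond order of C1-C6 at the transition state, 0.32, and that of O7-C9, 0.29, are about the same. Within the partners, the saddle point shows a bond order of 2.48 for C6-C9 at the transition state and a bond order of 1.44 for C1-N4. Put as progress, on average the two forming bonds stand at 29% of their change in bond order. Regarding the position, the blind forecast that the transition state would be early holds: this is an early transition state.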